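On seeing `COC[C@H:6]1[C:1](=O)[CH:5]=[C:7]1c1ccccc1>>COC/[CH:6]=[C:7](/c1ccccc1)[CH:5]=[C:1]=O` the forecaster reasoned that the carbonyl at C1 should weaken its neighbour C1-C6.

The step drawn here, read from left to right, is an electrocyclic ring opening of a cyclobutenone to a vinylketene.

Take the left side. It is a four-membered ring of C1, C5, C7 and C6, with a ketone at C1. C5 and C7 share the ring double bond. C7 carries a phenyl group, C6 carries a methoxymethyl group and a hydrogen, and C5 carries a hydrogen. The right side is an open chain that ends in a ketene at C1. To get there C1-C6 breaks, C1-C5 rises to a double bond, C7-C6 rises to a double bond and C5-C7 drops to a single bond. One bond breaks and no new one forms, so the whole job is a reshuffling of the ring's electrons around a single cut.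

The forecaster expected the carbonyl to stabilise the ketene as it formed, and it reasoned that this should ease the opening. The phenyl group on C7 should become part of the conjugated chain of the product and bring the barrier down. The forecaster thought that same group should pull the transition state toward the product side, a mistaken inference, since by Hammond's postulate stabilising the product makes a transition state earlier. The methoxymethyl group on C6 was thought to give a small further lowering by donating into the breaking bond. The barrier should stay in the usual range for substituted rings of this kind, with no strong donor on C6 to make it collapse. The forecaster pictured C1-C6 as clearly stretched at the transition state and the ketene as partly formed. It judged that the transition state should be central, neither clearly early nor late. The forecaster then put a figure on the barrier and on the C1-C6 distance.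

Now for the height of the climb. What follows is electronic energy at ωB97X-D/def2-TZVP on geometries from B3LYP-D3(BJ)/def2-SVP in the gas phase wherever nothing else is named, with each barrier counted from the reactant at its lowest located minimum. The calculation arrives at a 30.1 kcal/mol barrier in electronic energy above the reactant at its lowest located minimum at ωB97X-D/def2-TZVP//B3LYP-D3(BJ)/def2-SVP in the gas phase for the opening. The blind forecast of 27.0 kcal/mol for the barrier in electronic energy above the reactant at its lowest located minimum at ωB97X-D/def2-TZVP//B3LYP-D3(BJ)/def2-SVP in the gas phase lies 3.1 kcal/mol under the calculated value. For the overall change from ring to chain there is a 5.6 kcal/mol reaction energy in electronic energy between the separate, relaxed molecules of the two sides at ωB97X-D/def2-TZVP//B3LYP-D3(BJ)/def2-SVP in the gas phase.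

The saddle point itself has a single imaginary frequency of 497i cm-1, and along the path the bonds change in one stage. For the distance across the ring, the optimised structures have C1-C6 measuring 1.57 Å at the reactant end of the path and C1-C6 measuring 2.14 Å at the transition state. The forecast of 2.05 Å for C1-C6 is 0.09 Å shorter than the calculated value and counts as a hit.

What happens to the electrons on the way? Charges are IAO charges and bond orders are Wiberg bond orders in the IAO basis, at B3LYP-D3(BJ)/def2-SVP. The carbonyl end of the bond that goes shows 0.37 e on C1 at the reactant end of the path and 0.40 e on C1 at the transition state. The other end, the carbon with the methoxymethyl group, shows -0.16 e on C6 at the reactant end of the path and -0.24 e on C6 at the transition state.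

The bond that goes has a bond order of 0.40 for C1-C6, and C1-C6 has covered 60% of the way to its product bond order. The other three bonds stand at a bond order of 1.36 for C1-C5, a bond order of 1.29 for C7-C6 and a bond order of 1.33 for C5-C7. As for the look of the saddle point, the blind forecast that the transition state would be central holds: the transition state is central.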